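Read as drawn, `CC(C)Oc1cccc[c:7]1-[c:2]1[n:5][o:9][c:1](=O)[o:6]1>>CC(C)Oc1cccc[c:7]1[N:5]=[C:2]=[O:6].O=[C:1]=[O:9]` has an isopropoxy group on the benzene ring carbon next to C7, and C7 carries C2 of a five-membered ring. The step drawn here, read from left to right, is a loss of carbon dioxide from a dioxazolone to an isocyanate (the Lossen type).

The reactant is one molecule of two rings, joined by the C7-C2 bond. The benzene ring has six carbons and bears two neighbouring substituents, the isopropoxy group through its oxygen and the heterocycle at C7, along with four ring hydrogens. The other ring runs from C2 to N5, O9, C1 and O6 and back to C2. In this ring, C2 is doubly bonded to N5 and singly bonded to O6, and N5 is singly bonded to O9. C1 stands between O9 and O6 and carries a carbonyl oxygen outside the ring, an atom without a label. Neither C2 nor N5 bears a hydrogen, and the ring atoms N5, O9 and O6 carry no substituent.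

Three bonds break in this step: C7-C2, N5-O9 and C1-O6. Both N5-O9 and C1-O6 are ring bonds, and C7-C2 is the link between the two rings, so the heterocycle opens at two places and also parts from C7. One bond forms, C7-N5, which gives the aryl carbon C7 a new partner in N5. C2-O6 rises to a double bond, and O9-C1 rises to a double bond. The larger product carries an isocyanate group on C7, attached through N5, with C2 doubly bonded to both N5 and O6. The smaller product is carbon dioxide, in which C1 bears O9 and the former carbonyl oxygen, each through a double bond.

On geometries from B3LYP-D3(BJ)/def2-SVP throughout: electronic energies in the gas phase, with barriers from the reactant at its lowest located minimum. The barrier of this step: 39.0 kcal/mol at B3LYP-D3(BJ)/def2-SVP; 34.6 kcal/mol at B3LYP-D3(BJ)/def2-TZVP; the move, -4.4 kcal/mol. In its class, 132 steps computed alike, the same change comes to -3.9 kcal/mol in the median and to between -4.5 kcal/mol and -3.1 kcal/mol in eight of ten: this step lies inside that span. In eight of ten or more of these steps the class's median, added to the barrier at B3LYP-D3(BJ)/def2-SVP, gave the barrier at B3LYP-D3(BJ)/def2-TZVP to within 0.8 kcal/mol: on a next step of the class computed alike allow for that much. Tried on this step: 35.1 kcal/mol expected, 34.6 kcal/mol found at B3LYP-D3(BJ)/def2-TZVP: off by 0.5 kcal/mol, inside the allowance. This step's barrier is better taken from ωB97M-V/def2-TZVP, which on the same geometries gives 42.1 kcal/mol.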